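A: Take the groups on the reacting atoms in `COC(=O)c1ccccc1OC[C@H](CN=C1CCN(C=O)CC1)[OH:8].CN(C)c1cc[n+:6]([C:9](C)=O)cc1.CC(=O)[O-:2]>>COC(=O)c1ccccc1OC[C@H](CN=C1CCN(C=O)CC1)[O:8][C:9](C)=O.CC(=O)[OH:2].CN(C)c1cc[n:6]cc1`. O8 is the hydroxyl oxygen of the substrate and carries H8. The carbon bearing O8 also bears a hydrogen and two methylene groups: one leads to the aryl ether oxygen, the other to the imine nitrogen.

B: Does the substrate offer anything else nearby?

A: It also carries a methyl ester on the aryl ring and a formyl group on the six-membered ring, and neither is among the reacting atoms as drawn.

B: And the other two partners?

A: C9 is the carbonyl carbon of the acetyl group and is bonded to N6, the ring nitrogen of the acetyl dimethylaminopyridinium. N6 carries the formal positive charge, and the dimethylamino group sits on the ring carbon opposite it. O2 is an oxygen of the acetate, which carries the formal negative charge.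

B: Which bonds have to change?

A: O8-C9 forms and H8-O2 forms, while C9-N6 breaks and O8-H8 breaks. The change drawn is an acyl transfer from an acyl pyridinium ion to an alcohol, with a carboxylate taking the proton.

B: Then three things are open. How long are the two bonds at C9 in the transition state? Does H8 stand nearer O8 or O2 there? And how high does the barrier lie? Begin with C9.

A: The saddle point has O8-C9 of length 2.00 Å in the transition structure and C9-N6 at 1.52 Å at the saddle point. For comparison, the optimised structures have O8-C9 at 1.37 Å at the end of the path and C9-N6 at 1.47 Å at the reactant end of the path.

B: Now H8.

A: Its two bonds at the saddle point are O8-H8 at 1.32 Å at the saddle and H8-O2 at 1.11 Å at the saddle point. Beside these stand O8-H8 at 1.01 Å at the reactant end and H8-O2 at 0.98 Å in the path's last minimum.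

B: Can the bonding itself be put in numbers?

A: Here GFN2-xTB provided the bond orders, of Wiberg's kind. Around C9 the computation shows an O8-C9 bond order of 0.29 in the transition structure and a C9-N6 bond order of 0.83. Around H8 the saddle point has an O8-H8 bond order of 0.27 and an H8-O2 bond order of 0.56.

B: How large is the barrier, and what is the energy of the whole step?

A: Barriers count from the starting minimum, in gas-phase electronic energy; at the reactant end the molecules form a single complex. The origin of both geometries and energies is the neural network potential OrbMol v2. The potential was built to copy ωB97M-V with def2-TZVPD. A small network taught on like steps at the potential's target DFT level adjusted the electronic energies and left the geometries unchanged. This step has a barrier of 7.7 kcal/mol. It comes with an energy change of -13.9 kcal/mol, from start to end of the path, where the products stay together as one complex. One arrangement and conformer of the partners was followed, and a lower one is not ruled out. Zero-point energy is missing from the electronic energies, and a hydrogen moves in this step. The path ends with the pyridine off the carbon, and a shallow adduct in between cannot be ruled out at the reference level.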